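`C[C@@H:4](c1ncco1)[C:5](=O)[CH:1]=[N+:9]=[N-:7]`

I read the drawing. C4 carries a methyl group, a hydrogen and a ring, and it is bonded to the carbonyl carbon C5. C5 is bonded to C1, and C1 holds N9, with N7 at the end of the chain. In `C[C@H:4]([C:5](=O)[CH:1]=[N+:9]=[N-:7])c1ncco1` the ring on C4 is oxazol-2-yl. In `C[C@H:4]([C:5](=O)[CH:1]=[N+:9]=[N-:7])C1OCCO1` it is a dioxolane ring, bonded through the carbon between its two oxygens. That ring is the one change. It sits directly on a reacting atom: C4-C5 breaks and C4-C1 forms. C1-N9 breaks as well. On the oxazol-2-yl side that gives `C[C@H](C=C=O)c1ncco1` and `N#N`.

What does the ring do to the barrier? The forecaster pictured C4 bridging C5 and C1 with partial positive character. It reasoned that the dioxolane group would pull on C4 inductively and offer no pi system. It reasoned that the oxazol-2-yl group would pull on C4 to a comparable degree. The forecaster thought the pi system of that ring could overlap with C4 as it bridges. It expected that overlap to outweigh the inductive pull and give the oxazol-2-yl member the lower barrier. It also guessed how wide the gap would be.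

I fix my convention: barriers are counted from the reactant at its lowest located minimum; unless something else is named they are given in electronic energy, in the gas phase, at ωB97M-V/def2-TZVP//B3LYP-D3(BJ)/def2-SVP. The blind forecast that the oxazol-2-yl member would have the lower barrier does not hold: the barrier in electronic energy above the reactant at its lowest located minimum at ωB97M-V/def2-TZVP//B3LYP-D3(BJ)/def2-SVP in the gas phase for the 1,3-dioxolan-2-yl member, 31.6 kcal/mol, is lower than that for the oxazol-2-yl member, 35.3 kcal/mol. On the width of the gap, the blind forecast of 1.5 kcal/mol for the gap by which the oxazol-2-yl member would lie below the other, both barriers taken in electronic energy above the reactant at its lowest located minimum at ωB97M-V/def2-TZVP//B3LYP-D3(BJ)/def2-SVP in the gas phase, came out 5.2 kcal/mol too large. Member against member, the barrier in electronic energy above the reactant at its lowest located minimum at ωB97M-V/def2-TZVP//B3LYP-D3(BJ)/def2-SVP in the gas phase of the oxazol-2-yl member lies 3.7 kcal/mol above that of the 1,3-dioxolan-2-yl member.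

Now I go into the transition states. I need a yardstick: bond orders are Wiberg bond orders in the IAO basis, at B3LYP-D3(BJ)/def2-SVP. The ring stands on C4. The bond I ask about next is C4-C5. C4-C5 has covered 22% of the way to its product bond order at the transition state of the oxazol-2-yl member, and C4-C5 has covered 17% of the way to its product bond order at the transition state of the 1,3-dioxolan-2-yl member. Then I take the other two bonds. The two members are about the same in the mean share of their change in bond order that the three forming and breaking bonds have made, the share of its change in bond order that C4-C1 has made and the share of its change in bond order that C1-N9 has made, all at the transition state.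

Now I look inside each member, starting from C1-N9. At the transition state of the oxazol-2-yl member, C1-N9 is further along than C4-C1, and C1-N9 is further along than C4-C5 at the transition state of the oxazol-2-yl member. I put the same question to the other member. At the transition state of the 1,3-dioxolan-2-yl member, C1-N9 is further along than C4-C1, and C1-N9 is further along than C4-C5 at the transition state of the 1,3-dioxolan-2-yl member. Where on the path do these saddle points sit? The transition state is early in both members.

How evenly do the bonds change? The synchronicity at the transition state of the oxazol-2-yl member, 0.49, is larger than that at the transition state of the 1,3-dioxolan-2-yl member, 0.43. Where does the step end? The reaction energy in electronic energy between the separate, relaxed molecules of the two sides at ωB97M-V/def2-TZVP//B3LYP-D3(BJ)/def2-SVP in the gas phase for the 1,3-dioxolan-2-yl member, -35.0 kcal/mol, is lower than that for the oxazol-2-yl member, -31.9 kcal/mol. I finish with a second pair of barriers. The barrier in electronic energy above the reactant at its lowest located minimum at B3LYP-D3(BJ)/def2-SVP in the gas phase for the oxazol-2-yl member, 44.5 kcal/mol, is higher than that for the 1,3-dioxolan-2-yl member, 43.2 kcal/mol.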